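A propyl chain stands on the carbonyl carbon and a dimethylsilyl group on the far oxygen in the reactant of `CCC[C:8](=[O:4])/[CH:2]=[CH:5]\[O:9][SiH:3](C)C>>CCC/[C:8]([O:4][SiH:3](C)C)=[CH:2]/[CH:5]=[O:9]`. The step drawn here, read from left to right, is a 1,5-shift of a silyl group between the two oxygens of a silyl enol ether of a 1,3-dicarbonyl compound.

In the reactant, C8 bears the propyl chain, a double bond to O4 and a single bond to C2. C2 and C5 each carry one hydrogen and are joined by a double bond, drawn with C8 and O9 on the same side. C5 holds O9 by a single bond, and O9 holds Si3, a silicon atom that bears one hydrogen and two methyl groups. Si3 passes from O9 to O4: the O9-Si3 bond breaks and the O4-Si3 bond forms. C8-C2 rises to a double bond, drawn in the product with the propyl chain and C5 on opposite sides. C5-O9 rises to a double bond. O4-C8 drops to a single bond, and C2-C5 drops to a single bond.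

All barriers rest on electronic energies from B3LYP-D3(BJ)/def2-SVP; each barrier stands above the reactant at its lowest located minimum; the geometries are those optimised in the gas phase, and a solvent model enters by single-point energies on them. The barrier of this step is 7.1 kcal/mol in a conductor-like polarizable continuum model of acetonitrile, 6.8 kcal/mol in the SMD (solvation model based on density) continuum model of acetonitrile: the change of model shifts the barrier by -0.3 kcal/mol. In the class as counted, 171 steps, the median shift of the barrier is -0.2 kcal/mol; eight of ten lie between -0.3 kcal/mol and -0.2 kcal/mol; this step, itself counted, lies at the lower edge of that span. When a further step of the class is taken up, take 0.2 kcal/mol off its barrier in the conductor-like model of acetonitrile to estimate the one in the SMD model of acetonitrile, plus or minus 0.1 kcal/mol, the farthest that the span runs from its median; no error of a continuum model is in that margin, only the spread of the shift. Taking this step as the case, 7.1 kcal/mol less 0.2 kcal/mol is 6.9 kcal/mol, while the SMD model of acetonitrile gives 6.8 kcal/mol, a distance of 0.1 kcal/mol, inside the margin; with nothing taken off the gap would be 0.3 kcal/mol.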